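From the drawing: `N#CC[S:6](=O)CC#N.FC(F)(F)[C:4](=[O:5])[O:9][OH:7]>>N#CC[S:6](=O)(CC#N)=[O:7].FC(F)(F)[C:4]([OH:5])=[O:9]`. S6 carries one oxygen already and two methylene arms, each ending in a cyano group. On the other molecule, C4 bears a trifluoromethyl group, a double bond to O5 and a single bond to O9; O9 is tied to O7, and O7 holds H7. The step drawn here, read from left to right, is an oxidation of a sulfoxide to a sulfone by a peracid. The barrier is computed for the neutral sulfoxide and the neutral peracid in the gas phase, so it gives no rate, and this step alone does not show how a sulfoxide compares with its sulfide. Partner A is `N#CC[S:6](=O)CC#N`, which bears S6, and partner B is `[O:5]=[C:4]([O:9][OH:7])C(F)(F)F`, which bears H7, C4, O5, O7 and O9.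

Bookkeeping: two bonds form, S6-O7 and H7-O5, and two break, O7-H7 and O7-O9. So O7 moves over to S6 and H7 moves over to O5. In the same step C4-O5 drops to a single bond and O9-C4 rises to a double bond. Open points: does O7-O9 go ahead of S6-O7? Do the two bonds to H7 move in step? Which partner gives electrons, and what does bending each one cost?

The forming and breaking bonds come out at 2.05 Å for S6-O7 and 1.67 Å for H7-O5 and 1.01 Å for O7-H7 and 1.82 Å for O7-O9 at the transition state. For comparison, the starting peroxide has O7-O9 measuring 1.42 Å at the reactant end of the path. The bond orders are of Wiberg's kind, in the IAO basis and the charges are IAO charges, at B3LYP-D3(BJ)/def2-SVP. How far has each bond come? O7-O9 has covered 50% of the way to its product bond order at the transition state, and S6-O7 has covered 33% of the way to its product bond order. For the hydrogen, H7-O5 has covered 12% of the way to its product bond order, and O7-H7 has covered 9% of the way to its product bond order. Along the path H7-O5 and O7-H7 change together. Along the path S6-O7 lags behind O7-O9. Where does that leave the saddle point between the two ends? The four forming and breaking bonds have made 26% of their change in bond order on average at the transition state, and the transition state is early. The path has a single stage.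

Which way does charge run between the partners? Partner A has given up 0.43 e of charge at the transition state, and partner B has taken up 0.43 e of charge at the transition state. On the orbitals, the gap from the HOMO of partner A to the LUMO of partner B at B3LYP-D3(BJ)/def2-SVP, 5.9 eV, is smaller than the gap from the HOMO of partner B to the LUMO of partner A at B3LYP-D3(BJ)/def2-SVP, 7.3 eV. For the peroxide oxygen on the C4 side, the charges are O9 with a charge of -0.11 e at the reactant end of the path, then O9 with a charge of -0.30 e at the transition state.

How high is the climb? Unless something else is named, barriers are counted from the separated molecules and given in free energy (low modes after Grimme, 1 M), in the gas phase, at PBE0-D3(BJ)/def2-SVP//B3LYP-D3(BJ)/def2-SVP. The climb comes out as a barrier of 22.2 kcal/mol at PBE0-D3(BJ)/def2-SVP//B3LYP-D3(BJ)/def2-SVP in the gas phase, in free energy (low modes after Grimme, 1 M), above the separated molecules. What does it cost to bend each partner into shape? The electronic distortion energy of partner A at B3LYP-D3(BJ)/def2-SVP in the gas phase, 2.1 kcal/mol, is smaller than that of partner B, 24.8 kcal/mol. Against that stands an electronic interaction energy of -18.5 kcal/mol between the two distorted partners at the transition state at B3LYP-D3(BJ)/def2-SVP in the gas phase. Where does the step end? Read left to right, it closes with a -54.0 kcal/mol reaction energy at PBE0-D3(BJ)/def2-SVP//B3LYP-D3(BJ)/def2-SVP in the gas phase, in free energy (low modes after Grimme, 1 M), between the separate, relaxed molecules of the two sides. The def2-SVP basis is too small for the bonds of oxidised sulfur. For steps of this kind the more reliable ωB97M-V/def2-TZVP puts the reaction energy about 14 kcal/mol lower than PBE0-D3(BJ)/def2-SVP does, which would make it about -68 kcal/mol in free energy for this step.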